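`CC(=O)OC[C@:7]1(C(F)(F)F)[CH2:2][C:6](=O)[O:5]1>>CC(=O)OC[C:7](C(F)(F)F)=[O:5].O=[C:6]=[CH2:2]`

`O=C(C(F)(F)F)[C@:7]1(C(F)(F)F)[CH2:2][C:6](=O)[O:5]1>>O=[C:6]=[CH2:2].O=C(C(F)(F)F)[C:7](C(F)(F)F)=[O:5]`

One class holds both reactions shown: taken from left to right as drawn, either one is a [2+2] cycloreversion of a beta-lactone to a ketene and a carbonyl compound.

The acetoxymethyl member and the trifluoroacetyl member share a four-membered lactone ring, with a trifluoromethyl group on the ring carbon that carries the ring oxygen. Each has one molecule on its left-hand side and two on its right-hand side, and ketene is one of those two in both. The ring runs C7, C2, C6, O5: C2 is a methylene carbon, C6 is the lactone carbonyl carbon, and O5 is the ring oxygen joining C6 to C7. In both members, C2-C7 breaks and O5-C6 breaks, and the ring is gone. C2-C6 rises to a double bond, which gives the ketene. C7-O5 rises to a double bond, which makes C7 a ketone carbon with O5 as its oxygen.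

The one group that changes sits directly on C7, an atom whose bonds change, and it stays on C7 on both sides. In the acetoxymethyl member, a methylene carbon joins C7 to the oxygen of an acetate ester. The right-hand ketone there has this group on its carbonyl carbon. In the trifluoroacetyl member, a carbonyl carbon bearing a second trifluoromethyl group is joined to C7. Its right-hand product has two carbonyl groups side by side.

Neither the kind of energy nor the level changes: each number is an electronic reaction energy at B3LYP-D3(BJ)/def2-SVP; reaction energies are ranked with their signs, the more negative being the lower, and not ranked at 1.0 kcal/mol or less apart; for both members the reaction energy is taken between the separate, relaxed molecules of the two sides, right-hand side less left-hand side; structures are not part of the comparison: reactants and products are the gas-phase ones in both media.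

In the gas phase the acetoxymethyl member shows a reaction energy of 36.4 kcal/mol, the trifluoroacetyl member one of 37.5 kcal/mol: a difference of 1.1 kcal/mol, and the acetoxymethyl member lies lower.

The reaction energies in a conductor-like polarizable continuum model of acetonitrile are 35.6 kcal/mol (the acetoxymethyl member) and 38.3 kcal/mol (the trifluoroacetyl member): a difference of 2.7 kcal/mol, and the acetoxymethyl member lies lower.

Run the trifluoroacetyl member's reaction forwards and the acetoxymethyl member's backwards, on paper: the energy of that exchange is the trifluoroacetyl member's reaction energy less the acetoxymethyl member's.

From the gas phase to the conductor-like model of acetonitrile, -0.8 kcal/mol is the shift of the acetoxymethyl member's reaction energy and +0.8 kcal/mol that of the trifluoroacetyl member's; the difference between the two changes by 1.6 kcal/mol, from +1.1 kcal/mol to +2.7 kcal/mol.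

For 170 pairs from 138 reactions of the class, this change of medium shifts a reaction energy by 0.4 kcal/mol and the difference within a pair by 0.5 kcal/mol, median sizes; in eight pairs out of ten the difference changes by at most 1.0 kcal/mol; a lower member can be named in the gas phase in 136 pairs: in the conductor-like model of acetonitrile the same member is lower in 129, the other in none, and the call is too close in 7; that count includes this pair.

If a further pair from the class is to be judged, the difference in the gas phase serves as the estimate in the conductor-like model of acetonitrile, to within 1.0 kcal/mol eight times out of ten; in 129 of the 136 ranked pairs the lower member stays the same; in this class one reaction energy alone shifts no more than a difference changes: 0.4 kcal/mol against 0.5 kcal/mol in the median; agreement between the two settings is counted; the accuracy of the continuum model is a separate matter.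

In this pair the difference changes by 1.6 kcal/mol, outside the rule's 1.0 kcal/mol; in the gas phase as in the conductor-like model of acetonitrile, the lower reaction energy belongs to the acetoxymethyl member.

How often such an estimate holds was counted on some computed cases of the class; for further cases it may hold less often.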